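The forecaster pictured the ring nitrogen and the peroxide chain as the two sites to watch on seeing the structures. The step as drawn is `CC(=O)c1cc(C(C)=O)c[n:2]c1.C[C:1](=[O:3])[O:9][OH:6]>>CC(=O)c1cc(C(C)=O)c[n+:2]([O-:6])c1.C[C:1]([OH:3])=[O:9]`. The step drawn here, read from left to right, is an oxidation of a pyridine at nitrogen to its N-oxide by a peracid. Partner A is `CC(=O)c1c[n:2]cc(C(C)=O)c1`, which bears N2, and partner B is `C[C:1](=[O:3])[O:9][OH:6]`, which bears C1, O3, H6, O6 and O9.

The ring of partner A has six members, N2 among them, and carries two acetyl groups. In partner B the chain runs from C1 through O9 to O6, O6 bears H6, and O3 is the carbonyl oxygen on C1. N2-O6 forms and H6-O3 forms, while O6-H6 breaks and O6-O9 breaks. In the drawn product C1-O3 drops to a single bond and O9-C1 rises to a double bond.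

The forecaster reasoned that the lone pair on N2 should attack O6 along the axis of O6-O9. It expected O6-O9 to lengthen and break and H6 to migrate across to O3 in one transition state. The forecaster pictured the heavy atoms moving ahead of the proton. At the transition state O6-O9 should be well stretched and O6-H6 should be stretched only slightly. The forecaster argued that the acetyl groups should draw electron density out of the ring and weaken N2 as a nucleophile. It reasoned that this weakness should raise the barrier. It judged that locking the two molecules into a tight cyclic arrangement should add an entropic penalty. The forecaster concluded that the transition state should stand central between reactant and product.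

The calculation now takes up the same questions, beginning with the energy of the step. For the energies, energies are given in free energy (low modes after Grimme, 1 atm) at ωB97X-D/def2-SVP//B3LYP-D3(BJ)/def2-SVP in the gas phase and a barrier is counted from the complex of the two partners, unless something else is named. The electronic balance starts from the two distorted partners: the 1.4 kcal/mol of electronic energy to distort partner A, the 35.0 kcal/mol of electronic energy to distort partner B and the electronic interaction energy of -21.5 kcal/mol between them add up to the barrier of 14.9 kcal/mol in electronic energy above the separated molecules at B3LYP-D3(BJ)/def2-SVP in the gas phase. The electronic distortion energy of partner B at B3LYP-D3(BJ)/def2-SVP in the gas phase, 35.0 kcal/mol, is larger than that of partner A, 1.4 kcal/mol. Turning to the height of the step proper, the calculation arrives at a barrier that comes to 32.7 kcal/mol in free energy (low modes after Grimme, 1 atm) above the complex of the two partners at ωB97X-D/def2-SVP//B3LYP-D3(BJ)/def2-SVP in the gas phase. The blind forecast of 23.0 kcal/mol for the barrier in free energy (low modes after Grimme, 1 atm) above the complex of the two partners at ωB97X-D/def2-SVP//B3LYP-D3(BJ)/def2-SVP in the gas phase was 9.7 kcal/mol too low. The step closes with a -32.0 kcal/mol reaction energy in free energy (low modes after Grimme, 1 atm) between the minima at the two ends of the path at ωB97X-D/def2-SVP//B3LYP-D3(BJ)/def2-SVP in the gas phase.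

The geometry comes next, beginning with the peroxide link. This link opens with O6-O9 measuring 1.43 Å at the reactant end of the path and reaches O6-O9 measuring 1.92 Å at the transition state. The forecast of 1.92 Å for O6-O9 was exactly right, which counts as a hit. The hydroxyl link on the same oxygen opens with O6-H6 measuring 1.00 Å at the reactant end of the path and reaches O6-H6 measuring 1.03 Å at the transition state. The forecast of 1.02 Å for O6-H6 was 0.01 Å too short, which counts as a hit. The two new contacts appear with N2-O6 measuring 1.78 Å and H6-O3 measuring 1.54 Å. Their final values are N2-O6 measuring 1.28 Å at the product end of the path and H6-O3 measuring 1.01 Å.

What remains is the electronic picture of the transition state and the distance travelled by each bond. The bond orders are of Wiberg's kind, in the IAO basis and the charges are IAO charges, at B3LYP-D3(BJ)/def2-SVP. Between the two molecules, partner A has given up 0.45 e of charge at the transition state and partner B has taken up 0.45 e of charge at the transition state. The ring nitrogen goes from -0.23 e on N2 at the reactant end of the path to -0.02 e on N2 at the transition state. Around the transferred oxygen, the bond order of O6-O9 at the transition state, 0.43, is smaller than that of O6-H6, 0.66. For the two new contacts, the bond order of H6-O3 at the transition state, 0.20, is smaller than that of N2-O6, 0.51. Within the breaking pair, O6-O9 has made 56% of its change in bond order at the transition state and O6-H6 has made 8% of its change in bond order. Within the forming pair, N2-O6 has made 39% of its change in bond order and H6-O3 has made 28% of its change in bond order. On average the four forming and breaking bonds stand at 33% of their change in bond order. The blind forecast that the transition state would be central does not hold: this is an early transition state.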